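`CC(C)O[CH2:9][CH2:8][S@@:4](C)=[O:5]>>CC(C)O[CH:9]=[CH2:8].C[S:4][OH:5]`

`C[S@@:4](=[O:5])[CH2:8][CH2:9]C=O>>C[S:4][OH:5].O=C[CH:9]=[CH2:8]`

The pair shown is made of two reactions of a single class: from left to right as drawn, a sulfoxide syn elimination each time.

The isopropoxy member and the formyl member share the same reacting atoms and the same change of bonds. On the left-hand side of each stands one molecule, a chain in which C9 is bonded to C8, C8 to sulfur S4, and S4 to oxygen O5 and a methyl group. On the right-hand side stand two molecules: an alkene, and a small sulfur compound that is identical for both members. The right-hand side has one new bond, H9-O5. Gone from it are H9-C9 and C8-S4. C9-C8 rises to a double bond, and the sulfur-oxygen bond, drawn double on the left, is drawn single on the right. The one group that is changed stands on C9, an atom whose bonds change: an isopropoxy group, bonded through its oxygen, in the isopropoxy member; a formyl group, bonded through its carbon, in the formyl member. On the right-hand side the group is still on C9, now one end of the double bond.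

For both members the reaction energy is taken between the separate, relaxed molecules of the two sides, right-hand side less left-hand side; reactants and products keep the structures optimised at B3LYP-D3(BJ)/def2-SVP, at whichever level their energy is computed; the reaction energies compared are electronic ones, for the gas phase; lower means further towards the negative; at 1.0 kcal/mol or less apart, two reaction energies are too close to call.

The isopropoxy member has a reaction energy of 0.1 kcal/mol at B3LYP/def2-SVP, the formyl member one of 5.3 kcal/mol: a difference of 5.2 kcal/mol, and the isopropoxy member lies lower.

At B3LYP-D3(BJ)/def2-SVP the isopropoxy member shows a reaction energy of 6.7 kcal/mol, the formyl member one of 11.4 kcal/mol; the isopropoxy member's reaction energy is the lower of the two, by 4.7 kcal/mol.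

Subtracting the isopropoxy member's reaction energy from the formyl member's gives the energy of a formal exchange: the formyl member's reaction forwards, the isopropoxy member's backwards.

Between B3LYP/def2-SVP and B3LYP-D3(BJ)/def2-SVP the shifts in reaction energy are +6.6 kcal/mol for the isopropoxy member, +6.1 kcal/mol for the formyl member; the difference was +5.2 kcal/mol and becomes +4.7 kcal/mol: a change of 0.5 kcal/mol.

For this class the count runs over 74 pairs, which draw on 69 reactions: signs aside, the median is 7.0 kcal/mol for a reaction energy's shift and 0.8 kcal/mol for a difference's change, and 1.4 kcal/mol bounds the change in eight pairs out of ten; ranking is possible at B3LYP/def2-SVP for 57 pairs: at B3LYP-D3(BJ)/def2-SVP the ranking comes out the same in 42, opposite in none, too close to call in 15; this pair is part of that count.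

If a further pair from the class is to be judged, take the difference as it stands at B3LYP/def2-SVP and use that value at B3LYP-D3(BJ)/def2-SVP: eight pairs out of ten stay within 1.4 kcal/mol; of the 57 ranked pairs the ranking survives in 42; for a single reaction energy the median shift is 7.0 kcal/mol, two times the difference's 0.8 kcal/mol or more; the counts compare one setting with the other and give no verdict on either level.

Held against that rule, this pair's difference changes by 0.5 kcal/mol, within the rule's 1.4 kcal/mol; and the isopropoxy member keeps the lower reaction energy from B3LYP/def2-SVP to B3LYP-D3(BJ)/def2-SVP.

How often such an estimate holds was counted on some computed cases of the class; for further cases it may hold less often.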